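A: Which bonds change when this nitrile sulfide reacts with this alkyne, and how high is the barrier?

B: Begin with the groups that sit on the reacting atoms in the reaction as drawn: `Fc1cc(F)cc([C:5]#[N+:4][S-:2])c1.C[C:9]#[C:1]Br>>C[c:9]1[s:2][n:4][c:5](-c2cc(F)cc(F)c2)[c:1]1Br`.

As drawn, from left to right, this step is a 1,3-dipolar cycloaddition of a nitrile sulfide to an alkyne.

Take the nitrile sulfide. Its reacting part is a chain of three atoms, C5, N4 and S2. C5 is joined to N4 by a triple bond, and N4 is joined to S2 by a single bond. N4 bears a formal positive charge and S2 a formal negative charge. C5 carries a phenyl ring with two fluorine atoms, each of them meta to the ring carbon bonded to C5. S2 stands at the end of the chain and carries no further group.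

Now the alkyne. C9 and C1 are joined by a triple bond. C9 carries a methyl group and C1 carries a bromine atom, and neither of these two carbons bears a hydrogen.

Two new bonds join the molecules, one at each end of the chain. C5-C1 forms, between the carbon with the fluorinated phenyl ring and the carbon with the bromine atom. S2-C9 forms, between the sulfur and the carbon with the methyl group. No bond is marked as breaking. In a Kekulé drawing of the product, C5-N4 drops from a triple to a double bond, and C1-C9 drops from a triple to a double bond as well.

The product holds a new five-membered ring with sulfur and nitrogen as neighbours. Each ring carbon keeps its own substituent, and the formal charges are gone.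

B3LYP-D3(BJ)/def2-SVP, gas phase, for energies, geometries and harmonic frequencies alike; in this class two molecules meet at the saddle point, and both barriers count from the separated molecules.

Vibrations keep half a quantum each even at absolute zero: the zero-point energy; its change on the way to the saddle point goes into the barrier.

The barrier goes from 8.9 kcal/mol in electronic energy to 9.4 kcal/mol with zero-point energy: by +0.5 kcal/mol.

In the 337 reactions counted for this class the median correction is +0.5 kcal/mol, four in five from +0.3 kcal/mol to +0.8 kcal/mol.

Among these reactions a correction of +0.5 kcal/mol brought the electronic barrier to the one with zero-point energy, within a margin of 0.3 kcal/mol, in at least four cases in five.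

Here: 8.9 kcal/mol plus 0.5 kcal/mol makes 9.4 kcal/mol, against 9.4 kcal/mol computed: 0.0 kcal/mol apart, inside the margin.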